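`O=[S@:1](c1cc(F)cc(F)c1)[O:6][CH2:8][C:9](Cl)=[CH2:3]`

Start at the sulfur. S1 carries a phenyl ring with two fluorines, a doubly bonded oxygen and O6, and O6 is joined to the methylene C8. Next to C8 sits C9, which bears the chlorine and the double bond out to the terminal methylene C3. Here is the step as drawn: `O=[S@:1](c1cc(F)cc(F)c1)[O:6][CH2:8][C:9](Cl)=[CH2:3]>>O=[S:1](c1cc(F)cc(F)c1)([CH2:3][C:9](Cl)=[CH2:8])=[O:6]`.

As drawn, from left to right, this step is a [2,3] rearrangement of an allyl sulfinate to an allyl sulfone.

Comparing the two sides, C3-S1 forms and C8-O6 breaks. C9-C8 rises to a double bond, C3-C9 drops to a single bond, and O6-S1 rises to a double bond. C3 ends up bonded to S1, and the chlorine stays on C9. At the saddle point the reacting atoms S1, O6, C8, C9 and C3 form a ring of five atoms. This saddle point and the minima on both sides were optimised at B3LYP-D3(BJ)/def2-SVP; the other levels here are single points on those geometries.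

A chemist reading a barrier wants two things from it. How high is the climb to this saddle point? And how much does that figure depend on the level it was worked out at?

For the energies below, unless the sentence names something else, read every energy as electronic energy at B3LYP-D3(BJ)/def2-SVP in the gas phase and every barrier as measured from the reactant at its lowest located minimum.

Begin with what each single-point level does to the figure. Set against B3LYP-D3(BJ)/def2-SVP, B3LYP/6-31G(d)//B3LYP-D3(BJ)/def2-SVP lowers the barrier, counted from the reactant at its lowest located minimum, by 3.7 kcal/mol; both barriers are in electronic energy in the gas phase. Next in line is the other single-point level: set against B3LYP-D3(BJ)/def2-SVP, ωB97M-V/def2-TZVP//B3LYP-D3(BJ)/def2-SVP moves the barrier, counted from the reactant at its lowest located minimum, by 0.8 kcal/mol: the two values count as about the same; both barriers are in electronic energy in the gas phase.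

Now the barriers themselves: the barrier in electronic energy above the reactant at its lowest located minimum in the gas phase, always with the saddle point and the minima on both sides as optimised at B3LYP-D3(BJ)/def2-SVP, comes to 36.9 kcal/mol at B3LYP-D3(BJ)/def2-SVP, 33.2 kcal/mol at B3LYP/6-31G(d) and 37.7 kcal/mol at ωB97M-V/def2-TZVP.

What about the balance between reactant and product? The calculation gives a 4.6 kcal/mol reaction energy at B3LYP-D3(BJ)/def2-SVP in the gas phase, in electronic energy, between the reactant and the product, each at its lowest located minimum. Beside it stands a 0.9 kcal/mol reaction energy at B3LYP/6-31G(d)//B3LYP-D3(BJ)/def2-SVP in the gas phase, in electronic energy, between the reactant and the product, each at its lowest located minimum. The third figure is a -9.6 kcal/mol reaction energy at ωB97M-V/def2-TZVP//B3LYP-D3(BJ)/def2-SVP in the gas phase, in electronic energy, between the reactant and the product, each at its lowest located minimum.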